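Which bonds have to be made and which broken, by atom label, in `C[C:2]#[N+:5][CH2-:6].COC(=O)C[C:3]#[C:8]C>>COC(=O)C[C:3]1=[C:8](C)[C:2](C)=[N:5][CH2:6]1`?

The step drawn here, read from left to right, is a 1,3-dipolar cycloaddition of a nitrile ylide to an alkyne.

Nothing breaks outright. The new bonds are C2-C8 and C6-C3. C8-C3 is a triple bond on the reactant side and a double bond on the product side, and the carbon-nitrogen bond of the ylide is likewise triple on the reactant side and double on the product side.

What are the two molecules that meet? The first is the nitrile ylide, an open chain: C2 carries a methyl group and is triply bonded to N5, N5 bears the positive formal charge, and C6, a methylene end bonded to N5, bears the negative one. The second is an alkyne: C8 carries a methyl group, and C3 carries a methylene linked to a methyl ester group.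

What sits at each new bond? C2-C8 joins two carbons that each carry a methyl group. C6-C3 joins the methylene end to the carbon with the ester arm.

What stands on the product side? It is one molecule, a five-membered ring with one nitrogen atom and no formal charge. C6 is its one ring carbon with two hydrogens.

Both levels are run on one set of geometries, from B3LYP-D3(BJ)/def2-SVP; all energies are electronic energies in the gas phase; reaction energies are differences between the separate, relaxed molecules of the two sides.

From B3LYP-D3(BJ)/def2-SVP to B3LYP-D3(BJ)/def2-TZVP this step's reaction energy goes from -93.3 kcal/mol to -87.5 kcal/mol: the reaction energy shifts by +5.8 kcal/mol.

Among the 296 steps counted for this class, the shift has its median at +5.6 kcal/mol; +5.1 kcal/mol to +6.4 kcal/mol holds eight of ten; among those counted, this step lies inside that span.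

As to a further step of the class, add 5.6 kcal/mol to the value at B3LYP-D3(BJ)/def2-SVP, and the result estimates its reaction energy at B3LYP-D3(BJ)/def2-TZVP, usually to within 0.8 kcal/mol (how far the span above reaches from its median); the margin is on the shift between the two levels alone, not on how accurate either level is.

Worked on this step, -93.3 kcal/mol plus 5.6 kcal/mol makes -87.7 kcal/mol; the value computed at B3LYP-D3(BJ)/def2-TZVP is -87.5 kcal/mol; the difference, 0.2 kcal/mol, is inside the margin.

How often such an estimate holds was counted on some computed cases of the class; for further cases it may hold less often.

This step's reaction energy is better taken from ωB97M-V/def2-TZVP, which on the same geometries gives -96.7 kcal/mol.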